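The starting molecule is a cyclopropane in which one ring carbon bears both a hydroxyl group and a cyanomethyl group. The products are methylenecyclopropane and cyanic acid.

`N#[C:4][CH2:3][C:2]1([OH:1])CC1>>C1C[C:2]1=[CH2:3].N#[C:4][OH:1]`

As drawn, O1-C4 forms, while C3-C4 and O1-C2 break. The reacting atoms form a ring of four atoms at the transition state. On the far side, at the product end of the path the product molecules lie side by side in one complex.

The IAO charges on the labelled atoms, at B3LYP-D3(BJ)/def2-SVP, in e, each at the reactant end of the path, at the transition state and at the product end: C4 0.12, 0.23, 0.30; C3 -0.29, -0.31, -0.30; C2 0.23, 0.19, 0.01; O1 -0.52, -0.46, -0.40.

C4 is the carbon of the cyano group, triply bonded to nitrogen and joined to the methylene group in the starting molecule. By the computed charges, among the labelled atoms C4 has become more positive by 0.11 e on the way to the transition state, more than any other.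

The Wiberg bond orders (IAO basis, at B3LYP-D3(BJ)/def2-SVP) of the bonds that change, again at the reactant end of the path, the transition state and the product end: O1-C4 0.00, 0.73, 1.17; C3-C4 1.05, 0.79, 0.00; O1-C2 0.99, 0.41, 0.00; C2-C3 0.96, 1.13, 1.94.

O1 is the hydroxyl oxygen on the ring carbon, and its new partner is the nitrile carbon, which the methylene carbon C3 gives up. In the calculation, of the bonds that form or break, O1-C4, which forms, has come furthest at the transition state, 63% of its change in bond order, and C3-C4, which breaks, least, 25%.

Over the bonds that form or break (O1-C4, C3-C4 and O1-C2), and not over those that only change their order, the synchronicity at the transition state comes to 0.76; at 1 all of them would have gone through the same share of their change in bond order.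

O1-C2 is the bond between the hydroxyl oxygen and the substituted carbon of the three-membered ring. In the mode that belongs to the single imaginary frequency of 609i cm-1 at the transition state, O1-C2 has the largest share of the stretching of the three forming and breaking bonds: 57%.

Two of the changing bonds end at the nitrile carbon, one to oxygen and one to the methylene carbon. The Wiberg orders of an atom's own changing bonds, summed at the reactant end of the path, then at the transition state, then at the product end: C4 (O1-C4 and C3-C4): 1.05, 1.52, 1.17, with its highest value at the transition state.

For this transfer of the cyano group from carbon to oxygen the calculation gives a 93.0 kcal/mol barrier in electronic energy above the minimum at the reactant end of the path at ωB97M-V/def2-TZVP//B3LYP-D3(BJ)/def2-SVP in the gas phase.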